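The forecaster could see the structures, the bonds that change, the level and the medium, and it could see no number of the calculation. The structures on the page are these: `F/[C:6]([CH3:5])=[CH:8]/[CH:4]=[O:9]>>F[C:6](=[CH2:5])/[CH:8]=[CH:4]\[OH:9]`.

The step drawn here, read from left to right, is a [1,5] sigmatropic shift of hydrogen from a methyl group, cis to the carbonyl group, to the oxygen of an enone or enal, giving a dienol.

Before any claim about this step, what can be read off the drawing? C6 carries the fluorine and the methyl group whose carbon is C5, and C6 is double-bonded to C8. C8 is joined to C4, the aldehyde carbon, and C4 is double-bonded to O9. H5 is one of the hydrogens of that methyl group. On the right of the arrow the former H5 stands on O9. So in the same step H5-C5 breaks and H5-O9 forms. As drawn, C5-C6 rises to a double bond and C8-C4 rises to a double bond, while C6-C8 drops to a single bond and C4-O9 drops to a single bond.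

That much is drawing, and it leaves three things open. How high is the barrier? How long are the two bonds to H5 at the transition state? And on which part of the path does that transition state lie?

What could be argued from the structures alone? The forecaster reasoned that carbon bound this hydrogen strongly and had no lone pair to assist. It reasoned that the carbon-hydrogen bond would have to stretch before the oxygen could engage. The forecaster expected a further cost for turning the carbonyl group toward the methyl group. It reasoned that the dienol would lie above the aldehyde because a carbon-oxygen double bond would be traded for a carbon-carbon double bond. The forecaster concluded that a step ending uphill would place the transition state on the product side. It expected the breaking bond to be stretched beyond the forming one relative to their equilibrium lengths. The forecaster concluded that the transition state would be late. It guessed one figure for the barrier and one distance each for H5-O9 and H5-C5 at the transition state.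

Each of those claims needs a number behind it, and an energy needs a convention. For what comes now, here the level is ωB97M-V/def2-TZVP//B3LYP-D3(BJ)/def2-SVP in the gas phase, energies are told in electronic energy and a barrier is measured from the reactant at its lowest located minimum, save where something else is named.

Is there one barrier to speak of, or several? The path runs in one stage. What separates the two ends of the step? The calculation has a reaction energy of 8.8 kcal/mol at ωB97M-V/def2-TZVP//B3LYP-D3(BJ)/def2-SVP in the gas phase, in electronic energy, between the reactant and the product, each at its lowest located minimum.

And the climb itself? The computed path tops out at a barrier of 29.2 kcal/mol at ωB97M-V/def2-TZVP//B3LYP-D3(BJ)/def2-SVP in the gas phase, in electronic energy, above the reactant at its lowest located minimum. The blind forecast of 40.0 kcal/mol for the barrier in electronic energy above the reactant at its lowest located minimum at ωB97M-V/def2-TZVP//B3LYP-D3(BJ)/def2-SVP in the gas phase came out 10.8 kcal/mol too high.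

Energy alone says nothing about geometry, so the bond that breaks comes next. The path opens with H5-C5 measuring 1.10 Å at the reactant end of the path. Then comes H5-C5 measuring 1.42 Å at the transition state. The forecast of 1.40 Å for H5-C5 came out 0.02 Å too short, which counts as a hit.

The bond that forms needs the same check, read from its other end. The path closes with H5-O9 measuring 0.97 Å at the product end of the path. Back at the top of the climb stands H5-O9 measuring 1.24 Å at the transition state. The forecast of 1.22 Å for H5-O9 came out 0.02 Å too short, which counts as a hit.

Is this structure really the crossing point for the transfer of H5? The optimised geometry has a single imaginary frequency of 1683i cm-1. Of the stretching of the two forming and breaking bonds in the imaginary mode, H5-O9 makes up 53%.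

Distances of different bonds are hard to compare directly, so a sceptic wants a common measure, and charges and bond orders need defining. Here the bond orders are of Wiberg's kind, in the IAO basis and the charges are IAO charges, at B3LYP-D3(BJ)/def2-SVP.

Does charge shift on the atoms that handle the hydrogen? The starting structure has a charge of 0.18 e on H5 at the reactant end of the path, a charge of -0.43 e on C5 and a charge of -0.40 e on O9. Next come a charge of 0.27 e on H5 at the transition state, a charge of -0.50 e on C5 and a charge of -0.41 e on O9.

What do the bonds themselves show at the top? Around the hydrogen the structure has an H5-O9 bond order of 0.43 beside an H5-C5 bond order of 0.42. The skeleton carries a C5-C6 bond order of 1.37 and a C8-C4 bond order of 1.40. It also carries a C6-C8 bond order of 1.34, along with a C4-O9 bond order of 1.44.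

How far has each bond to H5 come on its own scale? H5-O9 stands at 52% of its change in bond order, and H5-C5 stands at 56% of its change in bond order. At the transition state, H5-C5 and H5-O9 are about equally far along. The two forming and breaking bonds have made 54% of their change in bond order on average at the transition state.

Where, then, does the saddle point lie on the path? The blind forecast that the transition state would be late does not hold: the saddle point is central.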